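Look at the groups on and next to the reacting atoms in the reaction as drawn: `Fc1c(F)c(F)c([C:9]([CH:7]=[C:1]=[O:8])=[O:2])c(F)c1F.C[C:6]#[C:10]C>>C[c:6]1[o:2][c:9](-c2c(F)c(F)c(F)c(F)c2F)[cH:7][c:1](=[O:8])[c:10]1C`. The step drawn here, read from left to right, is a [4+2] cycloaddition of an alpha-oxoketene with an alkyne to a 4H-pyran-4-one. What do you see on the left? There stands `Fc1c(F)c(F)c([C:9]([CH:7]=[C:1]=[O:8])=[O:2])c(F)c1F`, built on a chain of five atoms: O8, C1, C7, C9 and O2. O8 is doubly bonded to C1, and C1 is doubly bonded to C7, which makes up the ketene unit. C7 bears one hydrogen and links that unit to C9. C9 is a ketone carbon: it holds O2 by a double bond and bears a pentafluorophenyl group, a benzene ring with a fluorine atom on each of its five free positions. Beside it stands `C[C:6]#[C:10]C`, a symmetric alkyne: C6 and C10 share a triple bond, and each of them bears one methyl group. Which atoms meet? Two bonds form, O2-C6 and C1-C10. And the bonds already present? O2-C9 drops to a single bond, C7-C1 drops to a single bond, and C9-C7 rises to a double bond. C6-C10, a triple bond on the left, is a double bond on the right. What is new in the product, `C[c:6]1[o:2][c:9](-c2c(F)c(F)c(F)c(F)c2F)[cH:7][c:1](=[O:8])[c:10]1C`? It has a six-membered ring of O2, C6, C10, C1, C7 and C9. O2 is now a ring oxygen between C6 and C9, and C1 bears O8 as a ring ketone. C6 and C10 each keep their methyl group, C9 keeps the pentafluorophenyl group, and C7 keeps its hydrogen. Barriers from the separated molecules, in electronic energy, in the gas phase, on geometries optimised at B3LYP-D3(BJ)/def2-SVP. This step's barrier is 11.8 kcal/mol at B3LYP-D3(BJ)/def2-SVP and 18.9 kcal/mol at ωB97M-V/def2-TZVP: it moves by +7.1 kcal/mol. For that change the class's median is +7.3 kcal/mol over 47 steps computed alike; eight of ten lie between +6.1 kcal/mol and +8.3 kcal/mol; this step lies inside that span. What to allow for on a next step of this class computed alike: 1.2 kcal/mol around the barrier at B3LYP-D3(BJ)/def2-SVP with the class's median added, as in eight of ten or more of these steps. For this step the sum is 19.1 kcal/mol and the barrier at ωB97M-V/def2-TZVP 18.9 kcal/mol: 0.2 kcal/mol apart, within the allowance.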